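How close does a forecast made from the structures alone come to the calculated barrier and transition state of this step?

The forecaster had the drawing of the step, the bonds that change, the level, the medium and the question asked. It had no number of the calculation. The step as drawn is `COCC(=O)[N:7]=[S@:3](C)[CH:4]1CCC[CH2:5]1>>COCC(=O)[NH:7][S:3]C.C1C[CH:4]=[CH:5]C1`. As drawn, from left to right, this step is a syn elimination of a sulfilimine over five centres, the nitrogen taking the beta hydrogen, giving an alkene and a sulfenamide.

Let us read the left side. N7 is double-bonded to S3 and carries the methoxyacetyl group. S3 also holds a methyl group and the ring carbon C4. The saturated ring on the left has five carbons. C5 is bonded to C4 and bears H5. On the right, the former H5 sits on N7, S3 keeps its methyl group, and the ring has left as cyclopentene. So H5-N7 forms, H5-C5 breaks, C4-S3 breaks, S3-N7 drops to a single bond, and C5-C4 rises to a double bond.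

Now the forecast. The forecaster reasoned that the lone pair on N7 would reach over for H5 on C5. It reasoned that the electrons of the breaking H5-C5 bond would flow into the new double bond between C4 and C5. The forecaster judged that the acyl group would make N7 a weaker base and would raise the barrier a little. The forecaster thought that the ring would offer a cis hydrogen to N7 with ease. The forecaster inferred a figure for the barrier from this picture of a concerted transfer. H5 should stand roughly midway between C5 and N7, with H5-C5 and H5-N7 close to one length. The transition state should lie near the middle of the path.

Let us turn to the calculation, taking the energy of the step before its geometry. What follows is free energy (harmonic, 1 atm) at ωB97M-V/def2-TZVP on geometries from B3LYP-D3(BJ)/def2-SVP in the gas phase, with each barrier counted from the minimum at the reactant end of the path, wherever nothing else is named. For the climb, the calculation gives a barrier that comes to 27.8 kcal/mol above the minimum at the reactant end of the path, in free energy (harmonic, 1 atm) at ωB97M-V/def2-TZVP//B3LYP-D3(BJ)/def2-SVP in the gas phase. The blind forecast of 26.0 kcal/mol for the barrier in free energy (harmonic, 1 atm) above the minimum at the reactant end of the path at ωB97M-V/def2-TZVP//B3LYP-D3(BJ)/def2-SVP in the gas phase came out 1.8 kcal/mol too low, which counts as a hit. Overall the step comes to a reaction energy of -11.0 kcal/mol between the minima at the two ends of the path, in free energy (harmonic, 1 atm) at ωB97M-V/def2-TZVP//B3LYP-D3(BJ)/def2-SVP in the gas phase.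

Next comes the geometry of the crossing point. The saddle point of this path has a single imaginary frequency of 646i cm-1. The carbon end of the transfer starts at an H5-C5 distance of 1.10 Å at the reactant end of the path and stands at an H5-C5 distance of 1.26 Å at the transition state. The forecast of 1.38 Å for H5-C5 came out 0.12 Å too long. The nitrogen end of the transfer finishes at an H5-N7 distance of 1.02 Å at the product end of the path and stands at an H5-N7 distance of 1.44 Å at the transition state on the saddle point. The forecast of 1.34 Å for H5-N7 came out 0.10 Å too short, which counts as a hit. For the bond to sulfur, the path runs from a C4-S3 distance of 1.83 Å at the reactant end of the path to a C4-S3 distance of 2.42 Å at the transition state.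

That leaves the question of where on the path the saddle point lies. By bond order is meant the Wiberg bond order in the IAO basis, by charge the IAO charge, at B3LYP-D3(BJ)/def2-SVP. The optimised saddle point has H5-C5 with a bond order of 0.55 at the transition state, H5-N7 with a bond order of 0.33 and C4-S3 with a bond order of 0.44. Between the two ring carbons stands C5-C4 with a bond order of 1.30. At sulfur, the path starts with a charge of 0.87 e on S3 at the reactant end of the path and reaches a charge of 0.51 e on S3 at the transition state. At nitrogen, it starts with a charge of -0.69 e on N7 at the reactant end of the path and reaches a charge of -0.55 e on N7 at the transition state. The path has a single stage, and along the path H5-C5 and H5-N7 change together. At the transition state, H5-C5 and H5-N7 are about equally far along. H5-C5 has covered 42% of the way to its product bond order at the transition state, and H5-N7 has covered 38% of the way to its product bond order. C4-S3 has covered 53% of the way to its product bond order. The three forming and breaking bonds have made 44% of their change in bond order on average. The blind forecast that the transition state would be central holds: the saddle point is central.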